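What can anyone know of this step before a single energy exists? The forecaster could see the drawn structures, and it could see no number of the calculation. The step as drawn: `Fc1ccccc1[NH2+:3][BH3-:5].C1C[C:1](=[O:7])C1>>Fc1ccccc1[NH:3][BH2:5].C1C[CH:1]([OH:7])C1`. The step drawn here, read from left to right, is a transfer of two hydrogens from an amine borane to a carbonyl group. Partner A is `[BH3-:5][NH2+:3]c1ccccc1F`, which bears H3, N3, H5 and B5, and partner B is `[O:7]=[C:1]1CCC1`, which bears C1 and O7.

The drawing settles the bookkeeping. H3 sits on N3 and H5 sits on B5. H3-O7 and H5-C1 form, while H3-N3 and B5-H5 break. Partner A has a fluorinated benzene ring on its nitrogen. Partner B carries its carbonyl group on a four-membered ring. The drawing leaves open the height of the barrier, the lengths at the saddle point and the look of that saddle point.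

The forecaster reasoned that the fluorinated ring would pull electron density from nitrogen and through it from boron. It argued that H5 would then be less hydridic and that its transfer would cost more. The forecaster thought that the proton on N3 would be more acidic and easier to pass on. The forecaster reasoned that the four-membered ring would make C1 a more willing hydride acceptor than an ordinary ketone. The forecaster concluded that the poorer donor and the readier acceptor would roughly offset each other in the barrier. The forecaster pictured H5 close to midway between B5 and C1. It judged that B5-H5 would be stretched and that H5-C1 would still be long. The forecaster judged that the transition state would be central.

What has to be established first is that a saddle point connects the two ends. The optimised structure has a single imaginary frequency of 658i cm-1, and along the path the bonds change in one stage. Which atoms carry that motion? Of the stretching of the four forming and breaking bonds in the imaginary mode, H5-C1 makes up 36%. Of the stretching of the four forming and breaking bonds in the imaginary mode, B5-H5 makes up 14%.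

Energies need a convention. The setting, unless another is named: electronic energy with zero-point energy, ωB97X-D/def2-TZVP//B3LYP-D3(BJ)/def2-SVP, the gas phase, with a barrier measured from the complex of the two partners.

What is the balance of the whole step? The calculation arrives at a reaction energy that comes to -12.2 kcal/mol between the minima at the two ends of the path, in electronic energy with zero-point energy at ωB97X-D/def2-TZVP//B3LYP-D3(BJ)/def2-SVP in the gas phase. And what stands between the two ends? The path has to cross a barrier of 15.5 kcal/mol above the complex of the two partners, in electronic energy with zero-point energy at ωB97X-D/def2-TZVP//B3LYP-D3(BJ)/def2-SVP in the gas phase. The blind forecast of 25.0 kcal/mol for the barrier in electronic energy with zero-point energy above the complex of the two partners at ωB97X-D/def2-TZVP//B3LYP-D3(BJ)/def2-SVP in the gas phase proved 9.5 kcal/mol too high.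

What does it cost to bring the partners into shape? Partner A needs 19.1 kcal/mol of electronic energy to distort partner A into its transition-state shape at B3LYP-D3(BJ)/def2-SVP in the gas phase. Partner B needs 16.0 kcal/mol of electronic energy to distort partner B into its transition-state shape at B3LYP-D3(BJ)/def2-SVP in the gas phase. Against these stands an electronic interaction energy of -35.9 kcal/mol between the two distorted partners at the transition state at B3LYP-D3(BJ)/def2-SVP in the gas phase.

Now the bond that gives up H5. In the calculation we meet B5-H5 measuring 1.23 Å at the reactant end of the path and B5-H5 measuring 1.35 Å at the transition state. The forecast of 1.38 Å for B5-H5 proved 0.03 Å too long, which counts as a hit.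

And the new bond to H5? Beside H5-C1 measuring 1.11 Å at the product end of the path stands H5-C1 measuring 1.38 Å at the transition state. The forecast of 1.45 Å for H5-C1 proved 0.07 Å too long, which counts as a hit.

The remaining question needs a measure. By bond order is meant the Wiberg bond order in the IAO basis, by charge the IAO charge, at B3LYP-D3(BJ)/def2-SVP. How far have the four bonds come? B5-H5 stands at 46% of its change in bond order at the transition state, and H5-C1 stands at 43% of its change in bond order. H3-O7 stands at 29% of its change in bond order, and H3-N3 stands at 28% of its change in bond order. At the transition state, B5-H5 is further along than H3-N3. On average the four forming and breaking bonds stand at 37% of their change in bond order at the transition state, with a synchronicity of 0.85 at the transition state. The blind forecast that the transition state would be central does not hold: the transition state is early.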